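Take the reaction as drawn and begin with what sits at each reacting atom: `C[N:6]=[N+:7]=[N-:3].O=[N+]([O-])c1cccc([C:1]#[CH:4])c1>>C[n:6]1[n:7][n:3][c:1](-c2cccc([N+](=O)[O-])c2)[cH:4]1`. As drawn, from left to right, this step is a 1,3-dipolar cycloaddition of an azide to an alkyne.

What do you see on the azide? Its chain holds three nitrogens in the order N6, N7, N3. N6 carries a methyl group, N7 in the middle has a formal positive charge, and N3 at the end has a formal negative charge and bears no substituent. And on the alkyne? C4 is the terminal carbon and carries a hydrogen. C1 carries a benzene ring, and on that ring a nitro group stands meta to the position that holds C1.

Which ends meet? Two bonds form: N6-C4 joins the nitrogen with the methyl group to the carbon with the hydrogen, and N3-C1 joins the end nitrogen to the carbon with the benzene ring. What do you get from that? The product has a ring of five atoms as drawn, made of the three nitrogens and the two alkyne carbons, and the formal charges of the azide are gone from the drawing. How do the old bonds appear? N6-N7 and N7-N3 are drawn as double bonds in the azide, C4-C1 is drawn as a triple bond in the alkyne, and all three appear as bonds of the new ring in the product.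

Each barrier stands above the separated molecules; every barrier here is an electronic energy at B3LYP-D3(BJ)/def2-SVP; the geometries are those optimised in the gas phase, and a solvent model enters by single-point energies on them. In the gas phase this step's barrier is 14.0 kcal/mol; in a conductor-like polarizable continuum model of toluene it is 14.9 kcal/mol, and the shift is +0.9 kcal/mol. Across the 486 steps counted in this class, the shift of the barrier has +1.1 kcal/mol as its median and +0.6 kcal/mol to +1.7 kcal/mol as the span of eight in ten; this step belongs to those counted and lies within that span. For a further step that belongs to this class, the barrier in the gas phase plus 1.1 kcal/mol serves as the estimate of the one in the conductor-like model of toluene, the margin being 0.6 kcal/mol, the span's greatest distance from the median; the margin is on the shift alone, not on how true the continuum model is; the margin of this class is larger than half of its median shift (0.6 kcal/mol against 1.1 kcal/mol): in eight of ten counted steps the barrier shifts the same way, by +0.6 kcal/mol at one end and +1.7 kcal/mol at the other. This step's barrier by the rule is 14.0 kcal/mol plus 1.1 kcal/mol, which is 15.1 kcal/mol, while the conductor-like model of toluene gives 14.9 kcal/mol, and that leaves 0.2 kcal/mol, inside the margin; without the 1.1 kcal/mol of the rule the gap is 0.9 kcal/mol.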